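Student: How high is the barrier for moving the formyl group while this three-membered ring opens, and how near did a forecast from the structures alone come?

Let us begin with what the forecaster could see. It had the reactant `C[CH:4]1[C:8](O)([CH:9]=O)[C:5]1(C)C`, the product `C/[CH:4]=[C:8](\O)[C:5](C)(C)[CH:9]=O` and the list of bonds that change. It had the level of theory and the medium. It had no geometry of the saddle point, no energy, no bond order and no charge.

The drawn structures say this much. In the reactant C4, C5 and C8 make a three-membered ring. C8 carries a hydroxyl group and the formyl carbon C9, C5 carries two methyl groups, and C4 carries one methyl group. Between reactant and product C5-C4 breaks, C8-C9 breaks and C5-C9 forms. In the product the ring is gone, the formyl group stands on C5, and C8-C4 rises to a double bond. The four reacting atoms form a ring of four at the transition state.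

Now the reasoning. The forecaster reasoned that the hydroxyl oxygen would stabilise the electron density arriving at C8 (probably a mistake, as that oxygen is mainly a π donor and stabilises positive or radical character on its carbon), and that this would make the opening easier than in a ring without such a group. It thought that the two methyl groups would let C5 bear some positive or radical-like character. The forecaster pictured the formyl carbon as a bridge, bound in part to both C8 and C5. It expected the product to be the more stable side and the transition state to be central. The forecaster concluded that the ring bond would be clearly stretched there and that the new bond would still be long. For the barrier it expected a value that a gas-phase rearrangement can reach.

On to the geometry at the saddle point. The calculation gives lengths of 2.15 Å for C5-C4 and 1.57 Å for C8-C9 and 1.60 Å for C5-C9 at the transition state. Around the formyl carbon, C8-C9 at the transition state, 1.57 Å, and C5-C9, 1.60 Å, are about the same.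

For bond orders a convention is needed: the charges are IAO charges and the bond orders are of Wiberg's kind, in the IAO basis, at B3LYP-D3(BJ)/def2-SVP on the data set's geometries. On the ring bond, C5-C4 stands at 56% of its change in bond order at the transition state. Around the formyl carbon, C8-C9 stands at 20% of its change in bond order, and C5-C9 stands at 86% of its change in bond order. As an average, the three forming and breaking bonds have made 54% of their change in bond order on average. The calculation also gives a C8-C4 bond order of 1.38.

Now the energies, and again a convention comes in front: unless something else is named, an energy here is an electronic energy at B3LYP-D3/TZVP in the gas phase, and a barrier is counted from the reactant as the data set optimised it on its own. The RGD1 data set gives the energies, at B3LYP-D3/TZVP; ours, on the set's geometries, are the bond orders and charges, at B3LYP-D3(BJ)/def2-SVP; the set assigned the saddle point to this reaction with a trained classifier, and it reports no path followed from it at a DFT level. The data set lists this step in the opposite direction: the side told here as the reactant is the one that it lists as the product, and the barrier told here is counted from the data set's own energies of the saddle point and of that side. For the climb the calculation gives a 65.1 kcal/mol barrier in electronic energy at B3LYP-D3/TZVP in the gas phase (above the reactant as the data set optimised it on its own). Between the two sides it gives a -8.0 kcal/mol reaction energy in electronic energy at B3LYP-D3/TZVP in the gas phase (between the molecules of the two sides, each as the data set optimised it on its own). For the way back it gives a 73.2 kcal/mol reverse barrier in electronic energy at B3LYP-D3/TZVP in the gas phase (above the product as the data set optimised it on its own).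

That leaves the verdicts, item by item. On the position of the transition state: the blind forecast that the transition state would be central holds: the transition state is central. On the ring bond: the blind forecast of 2.05 Å for C5-C4 at the transition state was 0.10 Å too short, which counts as a hit. On the new bond to the formyl carbon: the forecast of 2.15 Å for C5-C9 was 0.55 Å too long. On the barrier: the blind forecast of 32.0 kcal/mol for the barrier in electronic energy at B3LYP-D3/TZVP in the gas phase (above the reactant as the data set optimised it on its own) was 33.1 kcal/mol too low.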